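Two structures stand on the page: `C[Se@@:1](=[O:7])[CH2:8]/[CH:6]=[CH:3]/c1ccccc1>>C[Se:1][O:7][C@@H:3](c1ccccc1)[CH:6]=[CH2:8]`. The forecaster reasoned that O7 would carry a large negative charge on a polarized selenium-oxygen bond and that it would attack C3. The step drawn here, read from left to right, is a [2,3]-sigmatropic rearrangement of an allylic sulfoxide or selenoxide (the Mislow-Evans type).

Reading the drawing takes a moment. On the left, O7 is double-bonded to Se1, which also holds a methyl group and C8. C8 is joined to C6, and C6 is double-bonded to C3, the carbon that bears the phenyl ring. On the right, O7 links Se1 to C3. The C3-O7 bond is new and the C8-Se1 bond is lost. C6-C8 rises to a double bond, while C3-C6 drops to a single bond and Se1-O7 drops to a single bond. At the transition state the reacting atoms form a ring of five: Se1, O7, C3, C6 and C8.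

The forecaster judged the selenoxide to be high in energy because its selenium-oxygen double bond would be weak. The forecaster argued that the product would gain a selenium-oxygen single bond and a carbon-oxygen single bond. It reasoned that the step should run clearly downhill. The forecaster expected the phenyl group on C3 to stabilize the partial positive charge building there as the oxygen approached. That help should lower the barrier, and it should let the forming C3-O7 bond stay long. The breaking C8-Se1 bond was expected to stretch only moderately. The forecaster concluded that an exothermic step with incomplete bonding changes at the saddle point would have an early transition state.

Now for what the calculation gives. What follows is electronic energy at ωB97M-V/def2-TZVP on geometries from B3LYP-D3(BJ)/def2-SVP in the gas phase wherever nothing else is named, with each barrier counted from the reactant at its lowest located minimum. The whole step comes with a reaction energy in electronic energy between the separate, relaxed molecules of the two sides at ωB97M-V/def2-TZVP//B3LYP-D3(BJ)/def2-SVP in the gas phase that comes to -12.4 kcal/mol. How high is the climb from the selenoxide? The molecule has to clear a 16.3 kcal/mol barrier in electronic energy above the reactant at its lowest located minimum at ωB97M-V/def2-TZVP//B3LYP-D3(BJ)/def2-SVP in the gas phase. The blind forecast of 12.0 kcal/mol for the barrier in electronic energy above the reactant at its lowest located minimum at ωB97M-V/def2-TZVP//B3LYP-D3(BJ)/def2-SVP in the gas phase was 4.3 kcal/mol too low.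

What does the top of that climb look like? The transition state has a single imaginary frequency of 189i cm-1. The path has a single stage.

Take the new carbon-oxygen bond. The optimised structure has C3-O7 measuring 2.13 Å at the transition state. The forecast of 2.15 Å for C3-O7 was 0.02 Å too long, which counts as a hit. On the way to the product the same bond ends with C3-O7 measuring 1.43 Å at the product end of the path.

The carbon-selenium bond comes next. The calculation shows C8-Se1 measuring 2.05 Å at the reactant end of the path and C8-Se1 measuring 2.60 Å at the transition state. The forecast of 2.35 Å for C8-Se1 was 0.25 Å too short.

Lengths are one view of the saddle point, and electrons are another. By bond order is meant the Wiberg bond order in the IAO basis, by charge the IAO charge, at B3LYP-D3(BJ)/def2-SVP. The two bonds drawn as changing carry a C3-O7 bond order of 0.31 at the transition state and a C8-Se1 bond order of 0.34. The remaining ring bonds show a C6-C8 bond order of 1.50, a C3-C6 bond order of 1.40 and an Se1-O7 bond order of 1.16. For selenium the calculation pairs Se1 with a charge of 1.07 e at the reactant end of the path with Se1 with a charge of 0.71 e at the transition state.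

Where does the structure stand along the path? C3-O7 has made 31% of its change in bond order, and C8-Se1 has made 56% of its change in bond order. On average the two forming and breaking bonds stand at 43% of their change in bond order. The blind forecast that the transition state would be early does not hold: the saddle point is central.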